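Look at the reaction as drawn, from left to right: `N#CC[N:9]=[N+:8]=[N-:6].C[C:1]1=[C:3](C)C(=O)OC1=O>>C[C@:1]12C(=O)OC(=O)[C@@:3]1(C)[N:6]=[N:8][N:9]2CC#N`. What sits on the reacting atoms? Take the carbons C1 and C3. Each carries a methyl group and each is bonded to a carbonyl carbon, and neither bears a hydrogen. Those two carbonyl groups are joined through one oxygen atom, so the molecule is a cyclic anhydride. Count its ring and you get five atoms: the two carbons of the double bond, the two carbonyl carbons and the oxygen. Read across the double bond between C1 and C3, and you find the same groups on both ends.

Now turn to the other molecule. N9 bears a methylene group, and that methylene carries a cyano group. N9 is joined to N8, the central nitrogen with the formal positive charge, and N8 is joined to N6, the terminal nitrogen with the formal negative charge. N6 bears nothing further. How do the two molecules compare, then? The nitrogen chain has one substituted end and one bare end, while the carbon pair has two ends alike.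

As drawn, from left to right, this step is a 1,3-dipolar cycloaddition of an azide to an alkene.

Which bonds change? Follow the labels into the product. N9-C1 forms, and N6-C3 forms: those are the two new bonds. C1-C3 drops to a single bond, and N9-N8 drops to a single bond. N6 and N8 are drawn joined by a double bond in the product, and the drawing carries no formal charges there.

What becomes of the groups? C1 and C3 each keep their methyl group and their carbonyl carbon, and each now holds a nitrogen as well: C1 holds N9, and C3 holds N6. The methylene and its cyano group stay on N9, and the anhydride ring stays closed. The new ring runs through C1, C3, N6, N8 and N9, and it shares the bond between C1 and C3 with the anhydride ring. And at the saddle point? There the reacting atoms form a ring of five atoms.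

A bond's progress is the share made of its change in Wiberg bond order from end to end of the path; the energies, electronic, in the gas phase, at B3LYP-D3(BJ)/def2-SVP, count from the complex of the two partners. This step's barrier is 21.7 kcal/mol and its reaction energy -11.7 kcal/mol. The saddle point has N9-C1 at 2.06 Å (bond order 0.36) and N6-C3 at 2.13 Å (bond order 0.36). 38%: so far, on the mean, the two forming bonds have come at the saddle point; over 434 steps of the class, computed alike, the median is 35%, and the middle eight tenths run from 26% to 39%: this step lies at the upper edge of that span. Halved at the median of their reaction energies, -21.0 kcal/mol, these steps show a median of 34% at the saddle points of the more downhill half and of 37% in the other half: in this class the bonds have come less far at the saddle points of the more downhill steps; this step is of the less downhill half. Over 87 classes computed alike the classes' saddle points lie at a median of 27% in the most downhill third of the classes, by their median reaction energies (-107.9 kcal/mol to -31.5 kcal/mol), of 39% in the middle third and of 51% in the third at the uphill end (-9.5 kcal/mol to +39.7 kcal/mol); this step's class, at -21.0 kcal/mol, stands in the middle third; for related steps textbooks know this direction, the more downhill the earlier the saddle point, as the Hammond postulate.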